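Before trusting any number, look at what is drawn: `C[C@:6]1(C2CCC2)[CH:4]=[CH:2][CH2:3][S:7]1(=O)=O>>C/[C:6](C1CCC1)=[CH:4]/[CH:2]=[CH2:3].O=[S:7]=O`. C6 carries a methyl group and a cyclobutyl group, and it is bonded to S7 and to C4. S7 bears two oxygens and is bonded to C6 and to C3. C3 is a methylene, and its other neighbour is C2. C4 and C2 each carry one hydrogen and share the double bond of the ring. The ring as drawn has five atoms.

On the right stand an open-chain diene and a separate molecule with S7 at its centre. C6-S7 breaks and C3-S7 breaks. C6-C4 rises to a double bond, C2-C3 rises to a double bond, and C4-C2 drops to a single bond.

As drawn, from left to right, this step is a cheletropic loss of sulfur dioxide from a 3-sulfolene to a diene.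

A sceptic asks next where the geometries come from. The saddle point and the minima on both sides were optimised at B3LYP-D3(BJ)/def2-SVP, and each further level here is a single point on those geometries. The level is B3LYP-D3(BJ)/def2-SVP in the gas phase and the energies are given in electronic energy, unless something else is named; a barrier is counted from the reactant at its lowest located minimum.

Three things have to be known. How high is the saddle point at the level of its own geometry? What do the other levels give for this same saddle point? How far does each of them stand from the starting number?

The starting number is a barrier of 23.1 kcal/mol in electronic energy above the reactant at its lowest located minimum at B3LYP-D3(BJ)/def2-SVP in the gas phase. The first single point yields a barrier of 21.9 kcal/mol in electronic energy above the reactant at its lowest located minimum at B3LYP/def2-SVP//B3LYP-D3(BJ)/def2-SVP in the gas phase. A second basis set brings a barrier of 25.3 kcal/mol in electronic energy above the reactant at its lowest located minimum at B3LYP-D3(BJ)/6-31G(d)//B3LYP-D3(BJ)/def2-SVP in the gas phase. With that basis set and a second functional, the saddle point stands at a barrier of 34.1 kcal/mol in electronic energy above the reactant at its lowest located minimum at M06-2X/6-31G(d)//B3LYP-D3(BJ)/def2-SVP in the gas phase. The first basis set with a third functional has a barrier of 32.5 kcal/mol in electronic energy above the reactant at its lowest located minimum at ωB97X-D/def2-SVP//B3LYP-D3(BJ)/def2-SVP in the gas phase. The final single point changes the basis set once more and yields a barrier of 32.7 kcal/mol in electronic energy above the reactant at its lowest located minimum at ωB97X-D/6-311+G(d,p)//B3LYP-D3(BJ)/def2-SVP in the gas phase.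

What about the two ends of the step, taken apart from the saddle point? The level of the geometry has a reaction energy of 11.3 kcal/mol in electronic energy between the separate, relaxed molecules of the two sides at B3LYP-D3(BJ)/def2-SVP in the gas phase. The first single point has a reaction energy of 0.3 kcal/mol in electronic energy between the separate, relaxed molecules of the two sides at B3LYP/def2-SVP//B3LYP-D3(BJ)/def2-SVP in the gas phase. The second basis set brings a reaction energy of 13.6 kcal/mol in electronic energy between the separate, relaxed molecules of the two sides at B3LYP-D3(BJ)/6-31G(d)//B3LYP-D3(BJ)/def2-SVP in the gas phase. The second functional stands at a reaction energy of 18.8 kcal/mol in electronic energy between the separate, relaxed molecules of the two sides at M06-2X/6-31G(d)//B3LYP-D3(BJ)/def2-SVP in the gas phase. The third functional, on the first basis set, has a reaction energy of 15.4 kcal/mol in electronic energy between the separate, relaxed molecules of the two sides at ωB97X-D/def2-SVP//B3LYP-D3(BJ)/def2-SVP in the gas phase. The final single point yields a reaction energy of 14.4 kcal/mol in electronic energy between the separate, relaxed molecules of the two sides at ωB97X-D/6-311+G(d,p)//B3LYP-D3(BJ)/def2-SVP in the gas phase.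

That leaves the third question, how far each barrier stands from the starting number, taken in the same order. Set against B3LYP-D3(BJ)/def2-SVP, B3LYP/def2-SVP//B3LYP-D3(BJ)/def2-SVP lowers the barrier, counted from the reactant at its lowest located minimum, by 1.2 kcal/mol, both in electronic energy in the gas phase. Next, set against B3LYP-D3(BJ)/def2-SVP, B3LYP-D3(BJ)/6-31G(d)//B3LYP-D3(BJ)/def2-SVP raises the barrier, counted from the reactant at its lowest located minimum, by 2.2 kcal/mol, both in electronic energy in the gas phase. For the second functional, set against B3LYP-D3(BJ)/def2-SVP, M06-2X/6-31G(d)//B3LYP-D3(BJ)/def2-SVP raises the barrier, counted from the reactant at its lowest located minimum, by 11.0 kcal/mol, both in electronic energy in the gas phase. For the third functional on the first basis set, set against B3LYP-D3(BJ)/def2-SVP, ωB97X-D/def2-SVP//B3LYP-D3(BJ)/def2-SVP raises the barrier, counted from the reactant at its lowest located minimum, by 9.4 kcal/mol, both in electronic energy in the gas phase. And for the final single point, set against B3LYP-D3(BJ)/def2-SVP, ωB97X-D/6-311+G(d,p)//B3LYP-D3(BJ)/def2-SVP raises the barrier, counted from the reactant at its lowest located minimum, by 9.6 kcal/mol, both in electronic energy in the gas phase.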